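The forecaster thought at once of the carboxylic acid on the proline ring and of what its proton might do. The step as drawn is `c1(cc(Cl)ccc1)-c1ncccc1[CH:8]=[O:4].[N:1]1([C:7]2CCOC[CH:3]=2)CCC[C@H]1[C:6](=O)[OH:9]>>c1cc(cc(c1)Cl)-c1ncccc1[C@H:8]([OH:4])[C@H:3]1/[C:7](CCOC1)=[N+:1]1/[C@@H](CCC1)[C:6]([O-:9])=O`.

As drawn, the step is an addition of a proline enamine to an aldehyde.

What can be read off the drawing? On the left stand the substrate, an aldehyde with C8 and O4 on a pyridine ring that also bears a chlorophenyl group, and the pyranone proline enamine, whose carboxylic acid holds H9 on O9. In the enamine, N1 is bonded to C7, and C7 is joined to C3 by a double bond. On the right, C8-C3 forms, O4-H9 forms and H9-O9 breaks. C7-C3 falls to a single bond, N1-C7 turns into a double bond, and O4-C8 becomes a single bond. The drawn product carries a positive formal charge on N1 and a negative one on O9.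

How high should the barrier be? The forecaster reasoned that separating charge would be costly in the gas phase. It concluded that the proton should shift along with the forming carbon-carbon bond. It judged the aldehyde on its pyridine ring to be fairly electrophilic. It thought the inductive pull of the ring oxygen would slightly weaken the nucleophilic carbon C3. It also assumed that the attraction holding the two partners would have to be partly reorganised, and it expected that cost to appear in the barrier.

What should the transition state look like? The forecaster reasoned that the ionic product would gain no strong stabilisation in the gas phase. It inferred a fairly late transition state. The forming C8-C3 bond should then be somewhat shorter than in an early addition. The proton should be well over but shared, with H9-O9 stretched beyond its normal length.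

How high does the barrier lie, then? Both energies and geometries are those of the neural network potential OrbMol v2. Barriers start from the complex of both partners, as gas-phase electronic energy. The climb comes out as a 15.8 kcal/mol barrier. The blind forecast of 13.0 kcal/mol for the barrier came out 2.8 kcal/mol too low. For the step as a whole the computed value is a reaction energy of 1.7 kcal/mol, between the minima at either end. The start is one located arrangement of the partners, in one conformer, which need not be the lowest.

How close are C8 and C3 at the saddle? The computed structure shows a C8-C3 separation of 2.00 Å at the transition state. The forecast of 2.00 Å for C8-C3 was right to the printed digit. The product shows a C8-C3 separation of 1.57 Å at the product end.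

What has happened to the other heavy-atom bonds at the transition state? Bond orders are Wiberg values, from GFN2-xTB. The new carbon-carbon bond carries a C8-C3 bond order of 0.41 at the transition state. Around the enamine carbons the computation returns a C7-C3 bond order of 1.33 and an N1-C7 bond order of 1.39. The aldehyde group shows an O4-C8 bond order of 1.46, and the carboxyl group an O9-C6 bond order of 1.23.

That leaves H9 and its two oxygens. On the aldehyde side the saddle point has O4-H9 at 1.51 Å at the transition state, with an O4-H9 bond order of 0.15. The product has O4-H9 at 0.99 Å at the path's product end. On the acid side the saddle point carries an H9-O9 bond order of 0.69 at the saddle point. The reactant has H9-O9 of length 0.98 Å in the path's first minimum, and the saddle point has H9-O9 at 1.03 Å at the transition state. The forecast of 1.15 Å for H9-O9 ended up 0.12 Å too long. The potential was fitted to ωB97M-V/def2-TZVPD. The energy of the saddle point was lowered by three tenths of a kcal/mol, to match DFT on like steps. Electronic energies hold no zero-point energy, while a hydrogen moves in this step.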